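Start with what sits on the reacting atoms in `[H]/[N:4]=[N:3]/[C:5](N)(O)[CH:9]=O>>N/[C:5](O)=[N:3]/[NH:4][CH:9]=O`: C5 is a saturated carbon carrying an amino group, a hydroxyl group, N3 and C9; C9 is the carbon of a formyl group; N3 is doubly bonded to N4, and N4 ends the chain with a single hydrogen. The class of this step gathers steps that start from one molecule, drawn from a public data set and recomputed at one level, in each of which, as here, a carbon-nitrogen bond forms, a carbon-carbon bond breaks, a carbon-nitrogen single bond becomes a double bond and a nitrogen-nitrogen double bond becomes a single bond. The sorting looks at the changing bonds and at which of them share an atom, at nothing beyond in the molecule; the members hold up to 10 non-hydrogen atoms. The reactant is an open chain of seven non-hydrogen atoms with C5 as its branch point, and the product is an isomer of it. Four atoms take part, C5, N3, N4 and C9, joined in the reactant in the line C9, C5, N3, N4. The formyl group leaves C5 and lands on the terminal nitrogen: C5-C9 breaks and N4-C9 forms. In the same step, C5-N3 rises to a double bond and N4-N3 drops to a single bond. At the saddle point the reacting atoms form a ring of four atoms, with C5-N3 and N4-N3 as two of its sides and the breaking and the forming bond as the other two. New in the product are the C5-N3 double bond and the N4-C9 bond: C5 now bears the amino group, the hydroxyl group and doubly bound N3, and N4 bears its hydrogen, N3 and the formyl group. In this class one molecule passes through the saddle point; level, geometries and harmonic frequencies: B3LYP-D3(BJ)/def2-SVP, gas phase; both barriers count from the minimum at the reactant end of the path. To the electronic barrier is added the change in zero-point energy, the energy that a molecule's vibrations keep even at absolute zero. This step's barrier is 34.1 kcal/mol in electronic energy and 33.2 kcal/mol with zero-point energy: a correction of -0.9 kcal/mol. 31 steps of the class are counted: their median correction is -2.1 kcal/mol, and four of five run from -2.9 kcal/mol to -1.4 kcal/mol; this step's correction lies over that range. To estimate a further step of this class, take 2.1 kcal/mol off its electronic barrier and expect to be within 0.8 kcal/mol, as for at least four in five counted steps. Here: 34.1 kcal/mol less 2.1 kcal/mol leaves 32.0 kcal/mol, against 33.2 kcal/mol computed: 1.2 kcal/mol apart, outside the margin.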